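`[CH2:8]=[N+:1]=[N-:9].C[C:3](C1CC1)=[CH2:5]>>C[C:3]1(C2CC2)[CH2:8][N:1]=[N:9][CH2:5]1`

`[CH2:8]=[N+:1]=[N-:9].C[C:3]([N+](=O)[O-])=[CH2:5]>>C[C:3]1([N+](=O)[O-])[CH2:8][N:1]=[N:9][CH2:5]1`

Taken from left to right as drawn, the one reaction is a 1,3-dipolar cycloaddition of a diazo compound to an alkene and so is the other.

One group separates the two structures: the cyclopropyl member has a cyclopropyl group where the nitro member has a nitro group. On the left-hand side of each reaction stand two molecules: the diazo compound, with C8 double-bonded to N1 and N1 double-bonded to N9, and an alkene with a double bond between C3 and C5, a methyl group on C3, and C5 as its terminal methylene. On the right-hand side stands one molecule, a five-membered ring of C3, C8, N1, N9 and C5. In both members C8-C3 forms and N9-C5 forms, bonds that the left-hand side lacks. C8-N1 drops to a single bond, C3-C5 drops to a single bond, and the formal charges on N1 and N9 are gone. The changed group sits on C3 on both sides, directly on an atom whose bonds change: an alkene carbon on the left, a ring carbon on the right.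

Gas phase and electronic energy are common to the four reaction energies; the four numbers rest on the structures optimised at B3LYP-D3(BJ)/def2-SVP; either member's reaction energy is a difference between the separate, relaxed molecules of the two sides: right-hand side less left-hand side; a difference of 1.0 kcal/mol or less is too close to call; above that, the lower reaction energy is the more negative or less positive one.

The cyclopropyl member's reaction energy at M06-2X/def2-TZVP amounts to -33.2 kcal/mol, the nitro member's to -34.8 kcal/mol; the two differ by 1.6 kcal/mol, with the nitro member the lower.

Taken at ωB97M-V/def2-TZVP, the reaction energy is -36.7 kcal/mol in the cyclopropyl member's case and -38.3 kcal/mol in the nitro member's; the two differ by 1.6 kcal/mol, with the nitro member the lower.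

Run the nitro member's reaction forwards and the cyclopropyl member's backwards, on paper: the energy of that exchange is the nitro member's reaction energy less the cyclopropyl member's.

As the level changes, the cyclopropyl member's reaction energy shifts by -3.5 kcal/mol, the nitro member's by -3.5 kcal/mol; the difference is -1.6 kcal/mol both times: unchanged to the tenth.

For this class the count runs over 132 pairs, which draw on 150 reactions: signs aside, the median is 3.7 kcal/mol for a reaction energy's shift and 0.2 kcal/mol for a difference's change, and 0.4 kcal/mol bounds the change in eight pairs out of ten; for the 85 pairs that can be ranked at M06-2X/def2-TZVP, the ranking at ωB97M-V/def2-TZVP is the same in 80, reversed in none and too close to call in 5; that count includes this pair.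

In the case of one more pair from this class, no correction is applied: the difference at M06-2X/def2-TZVP is taken over at ωB97M-V/def2-TZVP, and eight times out of ten that misses by 0.4 kcal/mol or less; of the 85 ranked pairs the ranking survives in 80; the 0.2 kcal/mol of a difference compares with 3.7 kcal/mol for a reaction energy on its own: at least double; whether either level is right in itself, these counts do not say.

The rule holds exactly here: the difference is the same to the tenth at both settings; at M06-2X/def2-TZVP as at ωB97M-V/def2-TZVP, the lower reaction energy belongs to the nitro member.

How often such an estimate holds was counted on some computed cases of the class; for further cases it may hold less often.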